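What sits on the reacting atoms, as drawn in `[CH:1]#[N+:6][CH2-:5].CS/[CH:3]=[CH:8]/C>>CS[C@H:3]1[CH2:5][N:6]=[CH:1][C@@H:8]1C`: a methylthio group on C3, a methyl group on C8, one hydrogen on C1 and two on C5, with C1 and C5 both bonded to N6. As drawn, from left to right, this step is a 1,3-dipolar cycloaddition of a nitrile ylide to an alkene.

The ylide `[CH:1]#[N+:6][CH2-:5]` is a chain of three heavy atoms, C1, N6 and C5. C1 is the terminal carbon, with its hydrogen and a triple bond to N6. N6 is the middle atom and carries the formal plus charge. C5 is a methylene end with the formal minus charge, joined to N6 by a single bond. This molecule has no substituents beyond those three hydrogens.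

The alkene `CS/[CH:3]=[CH:8]/C` has one hydrogen on each of C3 and C8, and its two substituents are drawn trans across the double bond. The sulfur on C3 bears a methyl group of its own, so C3 has a sulfur neighbour and C8 a carbon one.

Two bonds form, and each joins an end of the ylide to an alkene carbon. C1-C8 forms, which pairs C1 with the methyl-bearing carbon. C5-C3 forms, which pairs C5 with the sulfur-bearing carbon. C8-C3 drops to a single bond. No atom leaves either molecule.

The product `CS[C@H:3]1[CH2:5][N:6]=[CH:1][C@@H:8]1C` has a new five-membered ring of C3, C5, N6, C1 and C8. C3 now bears the methylthio group, a hydrogen, C5 and C8, and C8 bears the methyl group, a hydrogen, C1 and C3. C5 is a ring methylene between C3 and N6. C1 keeps its hydrogen and is drawn with a double bond to N6, and the formal charges are gone.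

B3LYP-D3(BJ)/def2-SVP, gas phase, for energies, geometries and harmonic frequencies alike; in this class two molecules meet at the saddle point, and both barriers count from the separated molecules. Vibrations keep half a quantum each even at absolute zero: the zero-point energy; its change on the way to the saddle point goes into the barrier. A correction of +1.5 kcal/mol leads from 5.0 kcal/mol in electronic energy to 6.5 kcal/mol with zero-point energy. Over 104 counted reactions of the class: a median of +1.4 kcal/mol, +1.0 kcal/mol to +1.6 kcal/mol for four in five. For a further reaction of the class: its electronic barrier plus 1.4 kcal/mol, margin 0.4 kcal/mol: enough in at least four of five counted reactions. Here: 6.4 kcal/mol by the sum, 6.5 kcal/mol by the calculation: 0.1 kcal/mol apart, inside the margin.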